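`C[N+:6]([B-:3](Cl)(Cl)[CH2:8][CH:1]=[CH2:7])=[CH2:4]`

Ring of the reacting atoms at the saddle point, for later me: six atoms, running C4, C7, C1, C8, B3, N6, and every one of them can be found in the reaction as drawn, `C[N+:6]([B-:3](Cl)(Cl)[CH2:8][CH:1]=[CH2:7])=[CH2:4]>>C[N:6]([B:3](Cl)Cl)[CH2:4][CH2:7][CH:1]=[CH2:8]`. As drawn, from left to right, this step is a transfer of the allyl group from boron to the imine carbon within the adduct of an allylborane with an imine, over a ring of six, giving an aminoborane.

Walk through the reactant atom by atom. B3 carries two chlorines, the nitrogen N6 and the allyl chain through C8. C1 and C7 are the double bond at the other end of that chain. N6 also carries a methyl group and is double-bonded to C4, a methylene end. Formal charges: minus on B3, plus on N6. The product as drawn has neither.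

What has to change: C7-C4 forms and C8-B3 breaks. C1-C8 rises to a double bond, C7-C1 drops to a single bond, and N6-C4 drops to a single bond. The chain ends up on C4 through C7, and C8 is now the terminal carbon of the double bond.

The saddle point and the minima on both sides were optimised at B3LYP-D3(BJ)/def2-SVP, and at the saddle point the ring is a boat. How high is that saddle point, and what energy does the whole step come to? What do other levels give as single points on those geometries?

The level is B3LYP-D3(BJ)/def2-SVP in the gas phase, the energies are given in electronic energy and a barrier is counted from the reactant at its lowest located minimum, unless something else is named. For this step the calculation gives a barrier of 13.1 kcal/mol in electronic energy above the reactant at its lowest located minimum at B3LYP-D3(BJ)/def2-SVP in the gas phase. Alongside it stands a reaction energy that comes to -22.3 kcal/mol in electronic energy between the reactant and the product, each at its lowest located minimum at B3LYP-D3(BJ)/def2-SVP in the gas phase.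

Now change the basis set and keep the functional. The saddle point then comes out with a barrier of 14.6 kcal/mol in electronic energy above the reactant at its lowest located minimum at B3LYP-D3(BJ)/def2-TZVP//B3LYP-D3(BJ)/def2-SVP in the gas phase. The step as a whole has a reaction energy that comes to -21.1 kcal/mol in electronic energy between the reactant and the product, each at its lowest located minimum at B3LYP-D3(BJ)/def2-TZVP//B3LYP-D3(BJ)/def2-SVP in the gas phase. Set against B3LYP-D3(BJ)/def2-SVP, B3LYP-D3(BJ)/def2-TZVP//B3LYP-D3(BJ)/def2-SVP raises the barrier, counted from the reactant at its lowest located minimum, by 1.5 kcal/mol; both barriers are in electronic energy in the gas phase.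

Next, keep that basis set and bring in a different functional. This gives a barrier of 12.2 kcal/mol in electronic energy above the reactant at its lowest located minimum at PBE0-D3(BJ)/def2-TZVP//B3LYP-D3(BJ)/def2-SVP in the gas phase. For the whole step there is a reaction energy that comes to -22.5 kcal/mol in electronic energy between the reactant and the product, each at its lowest located minimum at PBE0-D3(BJ)/def2-TZVP//B3LYP-D3(BJ)/def2-SVP in the gas phase. Set against B3LYP-D3(BJ)/def2-SVP, PBE0-D3(BJ)/def2-TZVP//B3LYP-D3(BJ)/def2-SVP moves the barrier, counted from the reactant at its lowest located minimum, by 0.9 kcal/mol: the two values count as about the same; both barriers are in electronic energy in the gas phase.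

Two levels remain, each with its own functional and its own basis set. One of them yields a barrier of 14.3 kcal/mol in electronic energy above the reactant at its lowest located minimum at M06-2X/6-31G(d)//B3LYP-D3(BJ)/def2-SVP in the gas phase. Its figure for the step is a reaction energy that comes to -22.0 kcal/mol in electronic energy between the reactant and the product, each at its lowest located minimum at M06-2X/6-31G(d)//B3LYP-D3(BJ)/def2-SVP in the gas phase. Set against B3LYP-D3(BJ)/def2-SVP, M06-2X/6-31G(d)//B3LYP-D3(BJ)/def2-SVP raises the barrier, counted from the reactant at its lowest located minimum, by 1.2 kcal/mol; both barriers are in electronic energy in the gas phase.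

The other yields a barrier of 16.3 kcal/mol in electronic energy above the reactant at its lowest located minimum at ωB97X-D/6-311+G(d,p)//B3LYP-D3(BJ)/def2-SVP in the gas phase. Beside that goes a reaction energy that comes to -22.7 kcal/mol in electronic energy between the reactant and the product, each at its lowest located minimum at ωB97X-D/6-311+G(d,p)//B3LYP-D3(BJ)/def2-SVP in the gas phase. Set against B3LYP-D3(BJ)/def2-SVP, ωB97X-D/6-311+G(d,p)//B3LYP-D3(BJ)/def2-SVP raises the barrier, counted from the reactant at its lowest located minimum, by 3.2 kcal/mol; both barriers are in electronic energy in the gas phase.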